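In `C/[N+:9]([CH2-:8])=[CH:2]/C#N.COC[C:5]#[CH:7]>>COC[C:5]1=[CH:7][C@@H:2](C#N)[N:9](C)[CH2:8]1`, the bonds that have to be made are C2-C7 and C8-C5, and no bond has to be broken outright. Take the two reactants in turn. The ylide `[CH2-:8]/[N+:9](C)=[CH:2]\C#N` offers a chain of three atoms: C8, N9 and C2. C8 is a methylene end with a formal minus charge. N9 carries the formal plus charge and a methyl group, and it is drawn with a single bond to C8 and a double bond to C2. C2 carries one hydrogen and the cyano group. The alkyne `[CH:7]#[C:5]COC` offers two atoms: C7 is the terminal carbon with its hydrogen, and C5 carries the methoxymethyl group. C2 and C8, the two ends of the chain, are the atoms that take up the alkyne, and C5 and C7 each receive one new bond to carbon.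

Three atoms of the ylide and two of the alkyne make up the five-membered ring of the product `COC[C:5]1=[CH:7][C@@H:2](C#N)[N:9](C)[CH2:8]1`, which runs C5, C7, C2, N9, C8 and back to C5. The pairing can be read from the drawing: the terminal carbon C7 joins the cyano-bearing C2, and the methylene end C8 joins C5, the carbon with the methoxymethyl group. In the ring, C7 with its hydrogen therefore stands between C2 and C5, and the cyano and methoxymethyl groups stand on atoms that are not neighbours. C7-C5 is a triple bond in the alkyne and drops to a double bond in the product. The carbon-nitrogen double bond of the ylide is a single bond in the product, and C8-N9 is drawn single on both sides. The formal charges are gone from the product, where N9 is a neutral ring nitrogen that keeps its methyl group. C2 now carries hydrogen, the cyano group, N9 and C7, and it is drawn as a stereocentre.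

Each number in a solvent rests on single points at the gas-phase geometries, in electronic energy at B3LYP-D3(BJ)/def2-SVP, and is set against the gas phase; the barrier is counted from the complex of the two partners; up to 0.5 kcal/mol counts as about the same. For this step the calculation arrives at a barrier of 5.4 kcal/mol in the gas phase. In acetonitrile the conductor-like model raises the barrier by 1.3 kcal/mol and SMD raises it by 1.4 kcal/mol. In toluene the conductor-like model raises the barrier by 0.7 kcal/mol and SMD raises it by 0.7 kcal/mol. Of the two solvents in the conductor-like model, acetonitrile gives the higher barrier, by 0.6 kcal/mol. By charge is meant the IAO charge. The labelled atoms are C2 with the cyano group, N9 with the methyl group, the methylene end C8, and the alkyne carbons C5 and C7; at them C2-C7 and C8-C5 form, and C7-C5 drops to a double bond. At the transition state the labelled atoms bear 0.11 e less charge, signs aside, than at the reactant end of the path. Of every 100 steps computed alike whose labelled atoms bear over 0.10 e less charge, signs aside, at the transition state, acetonitrile in the conductor-like model lowers the barrier in 31, leaves it about the same in 36 and raises it in 33: this step is one of the 33 with the higher barrier; in SMD acetonitrile raises this step's barrier.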